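The reaction as drawn is `[CH3:4][OH:3].CCC[CH:7]=[O:1]>>[CH2:4]=[O:3].CCC[CH2:7][OH:1]`. As drawn, from left to right, this step is an uncatalysed transfer of two hydrogens from an alcohol to a carbonyl group. The bonds to be made are H4-C7 and H3-O1; those to be broken are C4-H4 and O3-H3. Methanol, `[CH3:4][OH:3]`, holds both departing hydrogens: H4 on its carbon C4, beside two further hydrogens, and H3 on its oxygen O3. Butanal, `CCC[CH:7]=[O:1]`, brings the carbonyl group: C7 carries a propyl chain and one hydrogen and is double-bonded to O1, which bears no hydrogen. H4 passes to the carbon of that group and H3 to its oxygen, arriving at the two ends of one double bond, as they leave the two ends of one single bond in methanol. On the alcohol side, C4-O3 rises to a double bond and yields formaldehyde, `C=O`; on the aldehyde side, C7-O1 drops to a single bond and yields butanol, `CCCCO`. The barriers told here are electronic energies, all at B3LYP-D3(BJ)/def2-SVP; barriers are heights above the separated molecules; every structure stays as optimised in the gas phase; a solvent model changes the energy alone. For this step a barrier of 25.0 kcal/mol in a conductor-like polarizable continuum model of acetonitrile stands beside one of 23.9 kcal/mol in the SMD (solvation model based on density) continuum model of acetonitrile: a change of -1.1 kcal/mol. Taking the 249 counted steps of the class together, the same change of model shifts the barrier by -0.8 kcal/mol in the median, and by -1.0 kcal/mol to -0.5 kcal/mol in eight of ten; this step belongs to those counted and lies below that span. Should a further step of the class come up, the class's rule gives that step's barrier in the SMD model of acetonitrile as the one in the conductor-like model of acetonitrile less 0.8 kcal/mol; the margin that goes with the estimate is 0.3 kcal/mol, the span's greatest distance from the median; the margin is as wide as the shift scatters in the class and says nothing of a model's accuracy. This step's barrier by the rule is 25.0 kcal/mol less 0.8 kcal/mol, which is 24.2 kcal/mol, while the SMD model of acetonitrile gives 23.9 kcal/mol, so that 0.3 kcal/mol lies between the two, inside the margin; had nothing been taken off, 1.1 kcal/mol would lie between the two; the margin goes by the span's longer side, so a step past the end that lies nearer the median may still be inside it. On the same geometries the more reliable ωB97M-V/def2-TZVP puts this step's gas-phase barrier 8.3 kcal/mol higher than B3LYP-D3(BJ)/def2-SVP does.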